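Picture what the forecaster had on the desk: the two drawn structures, the list of bonds that change, and the question. What was missing? Every number of the calculation. So let us start where it started. The reactant is `[H]/[N:8]=[C:7](\C)[C:4](=O)[CH2:6][C:2]#[N:1]`, an open chain in which the imine carbon C7 carries a methyl group and the carbonyl carbon C4, and C4 carries the methylene C6 with its cyano group. The product is `C[C:7]1([N:1]=[C:2]=[CH2:6])[NH:8][C:4]1=O`. Read the two against each other and you see what has to happen. C4-N8 forms and closes a ring of three atoms in the product. C7-N1 forms, which ties the nitrile nitrogen to the former imine carbon. C6-C4 breaks.

How did the forecaster get from there to its guesses? The forecaster judged the product to be the poorer of the two in energy. It reasoned that the small ring and the cumulated double bonds on N1 should both be costly. The forecaster thought a nitrile nitrogen a poor nucleophile, and it thought the imine carbon an unwilling partner for it. The barrier was therefore expected to stand above that of ordinary addition steps. Since the product should lie above the reactant, the forecaster concluded that the saddle point would look like the product. The ring-closing bond was expected to be the further advanced, and the forecaster assumed that the bond from the weaker nucleophile would trail it at a greater distance.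

Now to the optimised saddle point, where the reacting atoms form a ring of six. Take the ring closure to begin with: the computed geometry has a C4-N8 distance of 1.45 Å at the transition state. The forecast of 1.85 Å for C4-N8 is 0.40 Å longer than the calculated value. And the nitrile nitrogen? Here the structure shows a C7-N1 distance of 1.93 Å. For this contact, the forecast of 2.05 Å for C7-N1 is 0.12 Å longer than the calculated value and counts as a hit. The departing methylene stands at a C6-C4 distance of 2.05 Å.

How far have the bonds come? A word on the yardstick: the charges are IAO charges and the bond orders are of Wiberg's kind, in the IAO basis, at B3LYP-D3(BJ)/def2-SVP. By that yardstick C4-N8 has covered 75% of the way to its product bond order at the transition state, and C7-N1 has covered 41% of the way to its product bond order. For the breaking bond, C6-C4 has covered 56% of the way to its product bond order. You can also ask for the mean: on average the three forming and breaking bonds stand at 57% of their change in bond order. Where does that place the saddle point along the path? The blind forecast that the transition state would be late does not hold: the saddle point is central.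

That leaves the height of the climb. The convention comes before the number: what follows is electronic energy at ωB97M-V/def2-TZVP on geometries from B3LYP-D3(BJ)/def2-SVP in the gas phase wherever nothing else is named, with each barrier counted from the minimum at the reactant end of the path. The calculation finds a 91.7 kcal/mol barrier in electronic energy above the minimum at the reactant end of the path at ωB97M-V/def2-TZVP//B3LYP-D3(BJ)/def2-SVP in the gas phase. As for the height, the blind forecast of 58.0 kcal/mol for the barrier in electronic energy above the minimum at the reactant end of the path at ωB97M-V/def2-TZVP//B3LYP-D3(BJ)/def2-SVP in the gas phase lies 33.7 kcal/mol under the calculated value.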